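Student: What do these two molecules become, and what sits at the atoms that react?

Tutor: Start from the drawing: `COC[N:3]=[N+:6]=[N-:5].c1coc(C[C:8]#[CH:9])n1>>COC[n:3]1[n:6][n:5][cH:9][c:8]1Cc1ncco1`. As drawn, from left to right, this step is a 1,3-dipolar cycloaddition of an azide to an alkyne. On the left stand two molecules. The azide has a chain of three nitrogens, N3, N6 and N5, with a formal positive charge on the central N6 and a formal negative charge on the terminal N5. N3 bears a methoxymethyl group, whose methylene carbon links it to the methoxy oxygen. The alkyne is terminal: C9 bears one hydrogen, and C8 bears a methylene group. That methylene group is attached to an oxazole, a five-membered ring, at the ring carbon between the ring oxygen and the ring nitrogen. On the right stands one molecule, a triazole with no formal charge. Two bonds form, N3-C8 and N5-C9, and they close a five-membered ring of N3, N6, N5, C9 and C8. No drawn bond breaks. C8-C9, the triple bond of the alkyne, is a ring bond of the triazole. In the product, the two substituents stand on the neighbouring ring atoms N3 and C8, and the ring hydrogen stands on C9.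

Each reaction energy is taken between the separate, relaxed molecules of the two sides; the two levels differ in how the energy is computed, not in the structures: the geometries are those of B3LYP-D3(BJ)/def2-SVP; electronic energies in the gas phase are used throughout. This step's reaction energy is -78.7 kcal/mol at B3LYP-D3(BJ)/def2-SVP and -69.1 kcal/mol at B3LYP-D3(BJ)/def2-TZVP: the reaction energy shifts by +9.6 kcal/mol. In this class, with 427 steps counted, the median shift is +8.2 kcal/mol and eight of ten fall between +7.1 kcal/mol and +9.3 kcal/mol; this step, one of those counted, lies over that span. As to a further step of the class, the class's rule gives that step's reaction energy at B3LYP-D3(BJ)/def2-TZVP as the one at B3LYP-D3(BJ)/def2-SVP plus 8.2 kcal/mol, allowing 1.1 kcal/mol, that span's farthest reach from its median; it is the shift's spread that the margin measures: how near either level comes to the true value is another matter. Worked on this step, -78.7 kcal/mol plus 8.2 kcal/mol makes -70.5 kcal/mol, against -69.1 kcal/mol at B3LYP-D3(BJ)/def2-TZVP; the difference, 1.4 kcal/mol, is outside the margin.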